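The bonds to be made and broken in `C[C:4]1=[C:1](C(F)F)[CH2:5]C[CH2:7]1>>C[C:4]1=[CH:7]C[CH:5]=[C:1]1C(F)F.[H][H]` are three: H5-H7 forms, while H5-C5 and C7-H7 break. The reactant is a ring of five carbons. C4 carries a methyl group, C1 carries a difluoromethyl group, and these two atoms share the ring's double bond. C5 is bonded to C1, C7 is bonded to C4, and a methylene group links C5 to C7. Each of C5 and C7 gives up one hydrogen, and the two departing atoms leave as one molecule of dihydrogen. Each of these carbons is then short of a bond, and the ring makes this good within its own skeleton: C5-C1 rises to a double bond, C4-C7 rises to a double bond, and C1-C4 drops to a single bond. The methylene group stays as drawn, and both substituents stay on their carbons. The step drawn here, read from left to right, is a loss of dihydrogen from a five-membered ring (a 1,4-elimination across the ring).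

The saddle point and the minima on both sides were optimised at B3LYP-D3(BJ)/def2-SVP, and every other level named below is a single point on those structures. Three things are open. How high does the saddle point stand above the reactant? How far does that number differ from one level to the next? And what does the step cost between the relaxed molecules on its two sides?

The level is B3LYP-D3(BJ)/def2-SVP in the gas phase, the energies are given in electronic energy and a barrier is counted from the reactant at its lowest located minimum, unless something else is named. The barrier comes first. The calculation places the saddle point at a 62.3 kcal/mol barrier at B3LYP-D3(BJ)/def2-SVP in the gas phase, in electronic energy, above the reactant at its lowest located minimum. A single point on these structures gives a 62.8 kcal/mol barrier at PBE0-D3(BJ)/def2-SVP//B3LYP-D3(BJ)/def2-SVP in the gas phase, in electronic energy, above the reactant at its lowest located minimum. The next single point yields a 67.6 kcal/mol barrier at M06-2X/6-311+G(d,p)//B3LYP-D3(BJ)/def2-SVP in the gas phase, in electronic energy, above the reactant at its lowest located minimum. Another brings a 68.5 kcal/mol barrier at ωB97X-D/6-311+G(d,p)//B3LYP-D3(BJ)/def2-SVP in the gas phase, in electronic energy, above the reactant at its lowest located minimum. The remaining one gives a 66.3 kcal/mol barrier at ωB97M-V/def2-TZVP//B3LYP-D3(BJ)/def2-SVP in the gas phase, in electronic energy, above the reactant at its lowest located minimum.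

Now the energy of the whole step, from the reactant to the two products as separate molecules. The optimised minima have a 32.6 kcal/mol reaction energy at B3LYP-D3(BJ)/def2-SVP in the gas phase, in electronic energy, between the separate, relaxed molecules of the two sides. Beside it stands a 37.1 kcal/mol reaction energy at PBE0-D3(BJ)/def2-SVP//B3LYP-D3(BJ)/def2-SVP in the gas phase, in electronic energy, between the separate, relaxed molecules of the two sides. Next comes a 33.1 kcal/mol reaction energy at M06-2X/6-311+G(d,p)//B3LYP-D3(BJ)/def2-SVP in the gas phase, in electronic energy, between the separate, relaxed molecules of the two sides. The following single point gives a 35.4 kcal/mol reaction energy at ωB97X-D/6-311+G(d,p)//B3LYP-D3(BJ)/def2-SVP in the gas phase, in electronic energy, between the separate, relaxed molecules of the two sides. For the remaining one, the step has a 33.0 kcal/mol reaction energy at ωB97M-V/def2-TZVP//B3LYP-D3(BJ)/def2-SVP in the gas phase, in electronic energy, between the separate, relaxed molecules of the two sides.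

The open question on the barrier can now be taken level by level, each set against the value from the optimisation. Beginning as before, in electronic energy in the gas phase, the change from B3LYP-D3(BJ)/def2-SVP to PBE0-D3(BJ)/def2-SVP//B3LYP-D3(BJ)/def2-SVP moves the barrier, counted from the reactant at its lowest located minimum, by 0.5 kcal/mol: the two values count as about the same. For the next level, in electronic energy in the gas phase, the change from B3LYP-D3(BJ)/def2-SVP to M06-2X/6-311+G(d,p)//B3LYP-D3(BJ)/def2-SVP raises the barrier, counted from the reactant at its lowest located minimum, by 5.3 kcal/mol. Then, in electronic energy in the gas phase, the change from B3LYP-D3(BJ)/def2-SVP to ωB97X-D/6-311+G(d,p)//B3LYP-D3(BJ)/def2-SVP raises the barrier, counted from the reactant at its lowest located minimum, by 6.2 kcal/mol. Finally, in electronic energy in the gas phase, the change from B3LYP-D3(BJ)/def2-SVP to ωB97M-V/def2-TZVP//B3LYP-D3(BJ)/def2-SVP raises the barrier, counted from the reactant at its lowest located minimum, by 4.0 kcal/mol.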